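In the step `CCC[CH:3]=[O+:4][BH-:5](C)C>>CCC[CH2:3][O:4][B:5](C)C`, H5-C3 forms. B5-H5 breaks in the same step. As drawn, from left to right, this step is a hydride shift from boron to carbon in the Lewis adduct of a borane and a carbonyl compound. The reactant is one species: butanal, bound through its carbonyl oxygen O4 to the boron atom B5 of dimethylborane. An unbranched propyl group stands on C3, and C3 also carries one unnamed hydrogen of its own. C3 is joined to O4 by a double bond and has three neighbours as drawn. O4 has two neighbours, C3 and B5, and bears a formal positive charge. B5 has four neighbours, namely O4, H5 and two methyl groups, and bears a formal negative charge. The two formal charges stand on adjacent atoms, and the species as a whole is neutral. H5 is the one hydrogen on B5. It has to pass from B5 to C3, and both of these atoms are linked to O4, so the reacting atoms are C3, O4, B5 and H5. The propyl group stays on C3 and the two methyl groups stay on B5. No second molecule enters the step, and none leaves it. In the product, butoxydimethylborane, C3-O4 drops to a single bond and C3 bears two hydrogens, the propyl group and O4. B5 has three neighbours, O4 and the two methyl groups, and neither B5 nor O4 bears a formal charge. B5-O4 is drawn as a single bond on both sides of the arrow. Counted from the reactant at its lowest located minimum: electronic energies, gas phase, geometries from B3LYP-D3(BJ)/def2-SVP throughout. Between M06-2X/def2-TZVP and ωB97M-V/def2-TZVP this step's barrier moves by 0.0 kcal/mol: from 11.6 kcal/mol to 11.6 kcal/mol. Eight of ten of the 151 steps of its class computed alike show a move between -0.3 kcal/mol and +0.3 kcal/mol, with a median of 0.0 kcal/mol: this step lies inside that span. A small median move, 0.0 kcal/mol: what counts on a next step of this class computed alike is the allowance, 0.3 kcal/mol around the barrier at M06-2X/def2-TZVP with the median added: it held in eight of ten or more of these steps. For this step too the sum came within the allowance: 11.6 kcal/mol, 0.0 kcal/mol from its barrier at ωB97M-V/def2-TZVP; with nothing added the two barriers lie 0.0 kcal/mol apart; this step is one of the 151 steps counted.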